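`O=[N+]([O-])c1cccc([C@H:8]2[CH:4]=[CH:5][CH2:6]2)c1`

Look at what hangs on the four-membered carbocycle in this drawing: you have a benzene ring with a nitro group on it, and the ring of four carbons is joined to that benzene ring through C8: `O=[N+]([O-])c1cccc([C@H:8]2[CH:4]=[CH:5][CH2:6]2)c1>>O=[N+]([O-])c1cccc(/[CH:8]=[CH:4]\[CH:5]=[CH2:6])c1`. The step drawn here, read from left to right, is an electrocyclic ring opening of a cyclobutene.

What sits on each reacting atom? C8 bears the aryl ring and one hydrogen, and it is the stereocentre of the reactant. C4 and C5 bear one hydrogen each and share the double bond of the ring. C6 is a methylene group, with two hydrogens and no other substituent. And where is the nitro group? It stands on none of the reacting atoms: on the benzene ring, one ring carbon lies between the carbon that bears the nitrogen and the carbon that bears C8, which puts the two substituents meta to each other.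

Which bonds change? Walk around the ring. C8-C6, the single bond across the ring from C4-C5, breaks. C8-C4 rises to a double bond. C5-C6 rises to a double bond. C4-C5 drops to a single bond. Does any new pair of atoms become bonded? No: C8-C6 is the one bond lost, and the other three join the same atoms on both sides of the arrow.

What is new in the product? It is an open-chain diene on the benzene ring, with C6 as its terminal methylene group. C8 is a stereocentre no longer, and the new double bond C8-C4 is drawn cis, with the aryl ring and C5 on the same side.

Both barriers are electronic energies in the gas phase, counted from the reactant at its lowest located minimum, on geometries from B3LYP-D3(BJ)/def2-SVP. From M06-2X/def2-TZVP to ωB97M-V/def2-TZVP this step's barrier goes from 38.7 kcal/mol to 39.4 kcal/mol: by +0.7 kcal/mol. Its class, 208 steps computed alike, has a median of +0.3 kcal/mol for that change, with eight of ten from 0.0 kcal/mol to +0.9 kcal/mol: this step lies inside that span. A small median move, +0.3 kcal/mol: on a next step of this class computed alike allow for 0.6 kcal/mol around the barrier at M06-2X/def2-TZVP with the median added: so near the sum came to the barrier at ωB97M-V/def2-TZVP in eight of ten or more of these steps. For this step the sum is 39.0 kcal/mol and the barrier at ωB97M-V/def2-TZVP 39.4 kcal/mol: 0.4 kcal/mol apart, within the allowance.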